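Question: for the rearrangement of `[H]/N=C(\N)NOC(=O)O` into `N[C@]1(NC(=O)O)NO1`, how high is the barrier, how long are the two changing carbon-oxygen bonds at the saddle point, and where on the path does that saddle point lie?

The forecaster pictured the step as an acyl migration joined to a ring closure. In the labelled reaction `[H]/[N:8]=[C:1](\N)N[O:9][C:2](=O)O>>N[C@:1]1([NH:8][C:2](=O)O)N[O:9]1` the imine nitrogen N8 is doubly bonded to C1, and C1 carries an amino group and the nitrogen that bears O9. O9 in turn is bonded to the carboxyl carbon C2. To reach the product, C2-N8 forms, C2-O9 breaks and C1-O9 forms, and C1 ends up in a three-membered ring with O9 and the neighbouring nitrogen. The reacting atoms C1, N8, C2 and O9 form a ring of four atoms at the transition state.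

The forecaster reasoned that all three bond changes would have to happen in one tight cyclic event. It reasoned that the small ring in the product should be costly and that the conjugation of the starting material would be given up. The forecaster judged that the amino group on C1 and the new link between N8 and the carboxyl group would repay only a small part of that cost. The forecaster concluded that the transition state should look like the product, so a late saddle point was expected. The old carbon-oxygen bond was expected to be largely broken there, and the new one was expected to be well on its way. The forecaster pictured O9 as a shuttle between the two carbons, so both distances should come out almost equal. A very high barrier was expected for such a change through a cramped ring without any medium around it.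

Now to the calculation, beginning with geometry. At the start of the path the optimised structure has C2-O9 at 1.42 Å at the reactant end of the path. The saddle point shows C2-O9 at 2.09 Å at the transition state. The forecast of 1.90 Å for C2-O9 was 0.19 Å too short. The other contact of O9 is the one to C1, and here the saddle point has C1-O9 at 2.02 Å. For this distance, the forecast of 1.90 Å for C1-O9 was 0.12 Å too short, which counts as a hit. When the ring has closed, the structure has C1-O9 at 1.38 Å at the product end of the path. Set side by side, C2-O9 at the transition state, 2.09 Å, is longer than C1-O9, 2.02 Å. The nitrogen-carbon contact completes the geometry, with C2-N8 at 1.52 Å at the transition state and C2-N8 at 1.41 Å at the product end of the path.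

How far has each bond come? A word on the quantities: the charges are IAO charges and the bond orders are of Wiberg's kind, in the IAO basis, at B3LYP-D3(BJ)/def2-SVP. By this measure C2-N8 stands at 77% of its change in bond order at the transition state, and C2-O9 stands at 73% of its change in bond order. For the ring-closing bond, C1-O9 stands at 19% of its change in bond order. For the fourth side of the ring, the analysis finds a bond order of 1.27 for C1-N8. Along the whole path, along the path C1-O9 lags behind C2-O9, and along the path C2-N8 changes before C1-O9. The charge on the migrating oxygen goes from -0.31 e on O9 at the reactant end of the path to -0.53 e on O9 at the transition state. Averaging gives the overall measure: on average the three forming and breaking bonds stand at 56% of their change in bond order. On the place of the saddle point, the blind forecast that the transition state would be late does not hold: the saddle point is central.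

What remains is the energy. As a convention, energies are given in electronic energy at ωB97M-V/def2-TZVP//B3LYP-D3(BJ)/def2-SVP in the gas phase, unless something else is named, and a barrier is counted from the minimum at the reactant end of the path. The two ends of the path are separated by a reaction energy in electronic energy between the minima at the two ends of the path at ωB97M-V/def2-TZVP//B3LYP-D3(BJ)/def2-SVP in the gas phase that comes to 7.2 kcal/mol. The climb to the four-membered saddle point comes out as a 49.5 kcal/mol barrier in electronic energy above the minimum at the reactant end of the path at ωB97M-V/def2-TZVP//B3LYP-D3(BJ)/def2-SVP in the gas phase. The blind forecast of 50.0 kcal/mol for the barrier in electronic energy above the minimum at the reactant end of the path at ωB97M-V/def2-TZVP//B3LYP-D3(BJ)/def2-SVP in the gas phase was 0.5 kcal/mol too high, which counts as a hit.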